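On seeing `CC(C)(C)[C:6]([N:2](C)[CH2:7][CH:3]=[CH2:4])=[CH2:9]` beside `CC(C)(C)/[C:6](=[N:2]\C)[CH2:9][CH2:4][CH:3]=[CH2:7]`, the forecaster pictured a rearrangement in which six atoms pass their bonds round in a ring. The structures as drawn say what must happen. C9-C4 forms and N2-C7 breaks. C6-N2 rises to a double bond, and so does C7-C3. C9-C6 drops to a single bond, and C3-C4 drops to a single bond as well. The reacting atoms form a ring of six at the saddle point, in a chair.

How strongly would the reaction be driven? The forecaster reasoned that a single bond from carbon to nitrogen and a carbon-carbon double bond are traded for a carbon-carbon single bond and a double bond from carbon to nitrogen. It reasoned that the product side should be the more stable one by a clear margin.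

Where would the saddle point then lie? The forecaster argued that such a driving force should put the transition state on the reactant side. The forming bond was expected to be still long there, and the breaking bond was expected to be stretched beyond a normal single bond but short of the midpoint of its breaking.

How high would the barrier be? The forecaster thought that the lone pair on nitrogen would polarise the ring of reacting atoms, and it thought that this would ease the climb compared with a rearrangement of carbon atoms alone. The tert-butyl group on C6 was mistakenly thought to be remote from the two ends that join (C6 is in fact bonded directly to one of them, C9), so the forecaster assumed that it would do next to nothing to the barrier. The process was expected to be thermally accessible without being easy.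

Now the geometry of the optimised saddle point, beginning with the new bond. The chair has a C9-C4 distance of 2.19 Å at the transition state, on the way to a C9-C4 distance of 1.55 Å at the product end of the path. The blind forecast of 2.25 Å for C9-C4 at the transition state came out 0.06 Å too long, which counts as a hit.

The next question is the bond from nitrogen to the allyl group. It starts from an N2-C7 distance of 1.46 Å at the reactant end of the path, and the saddle point has an N2-C7 distance of 1.96 Å at the transition state. For this distance, the forecast of 1.95 Å for N2-C7 came out 0.01 Å too short, which counts as a hit.

How far have the bonds come by then? A word on the measure is needed: charges are IAO charges and bond orders are Wiberg bond orders in the IAO basis, at B3LYP-D3(BJ)/def2-SVP. By that measure C9-C4 has made 40% of its change in bond order at the transition state, and N2-C7 has made 49% of its change in bond order. In the calculation the two forming and breaking bonds have made 45% of their change in bond order on average. The four bonds that only change their order can be read beside these: the ring shows C6-N2 with a bond order of 1.39 and C7-C3 with a bond order of 1.38, then C9-C6 with a bond order of 1.45 and C3-C4 with a bond order of 1.51. The whole set of changes comes with a synchronicity of 0.89 at the transition state, and the path has a single stage. As to the place of the saddle point on the path, the blind forecast that the transition state would be early does not hold: the saddle point is central.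

What remains is the energy. The convention comes before any value: the level is B3LYP-D3(BJ)/def2-TZVP//B3LYP-D3(BJ)/def2-SVP in the gas phase and the energies are given in electronic energy, unless something else is named; a barrier is counted from the reactant at its lowest located minimum. The two sides of the reaction are linked by a reaction energy in electronic energy between the separate, relaxed molecules of the two sides at B3LYP-D3(BJ)/def2-TZVP//B3LYP-D3(BJ)/def2-SVP in the gas phase that comes to -7.0 kcal/mol. The climb to the chair is found as a barrier of 34.9 kcal/mol in electronic energy above the reactant at its lowest located minimum at B3LYP-D3(BJ)/def2-TZVP//B3LYP-D3(BJ)/def2-SVP in the gas phase. The blind forecast of 27.0 kcal/mol for the barrier in electronic energy above the reactant at its lowest located minimum at B3LYP-D3(BJ)/def2-TZVP//B3LYP-D3(BJ)/def2-SVP in the gas phase came out 7.9 kcal/mol too low.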